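Let us begin with what stays the same. Both reactions start from a carboxylate on a five-membered ring, and that ring is fused to a six-membered carbon ring. Here is the tert-butyl member as drawn: `CC(C)(C)c1ccc2[c:5]([C:10](=[O:9])[O-:3])[n:2][o:8][c:1]2c1>>CC(C)(C)c1ccc([C:5]#[N:2])[c:1]([O-:8])c1.[C:10](=[O:9])=[O:3]`. Here is the fluoro member: `Fc1ccc2[c:5]([C:10](=[O:9])[O-:3])[n:2][o:8][c:1]2c1>>[O:9]=[C:10]=[O:3].Fc1ccc([C:5]#[N:2])[c:1]([O-:8])c1`. We read the same changes off both drawings. C10-C5 breaks, and C10 leaves with O3 and O9 as carbon dioxide. N2-O8 breaks in the same step. C5 and N2 end as the cyano group, and O8 ends as an anionic oxygen on C1.

One group differs: a tert-butyl group in one member, a fluorine in the other, on the same ring carbon. Let us find that carbon. We walk around the six-membered ring from C1: the next atom is a ring carbon bearing hydrogen, and the atom beyond it carries the group. The substituted carbon is neither a reacting atom nor bonded to one.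

So what can we ask? What does this one change do to the barrier? Does it reach N2-O8, does it reach C10-C5, and does it touch the charge on any reacting atom? Where does each step end?

We need energies now. Barriers are counted from the minimum at the reactant end of the path; the geometries were optimised in that medium too; unless something else is named they are given in electronic energy, in a conductor-like polarizable continuum model of acetonitrile, at ωB97M-V/def2-TZVP//B3LYP-D3(BJ)/ma-def2-SVP (with p functions on hydrogen). In the calculation, going from the tert-butyl member to the fluoro member lowers the barrier in electronic energy above the minimum at the reactant end of the path at ωB97M-V/def2-TZVP//B3LYP-D3(BJ)/ma-def2-SVP (with p functions on hydrogen) in a conductor-like polarizable continuum model of acetonitrile by 2.1 kcal/mol, from 28.9 kcal/mol to 26.8 kcal/mol.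

Now we turn to the transition state of each member, and we need a convention for bonds and charges. Bond orders are Wiberg bond orders in the IAO basis and charges are IAO charges, at B3LYP-D3(BJ)/ma-def2-SVP (with p functions on hydrogen). Where on the path do the two saddle points stand? The transition state is central in both members.

Two ring bonds separate the substituted carbon from C1, and C1 carries O8. We therefore take N2-O8 next and set it against C10-C5. Which of these two bonds has come further in each member? At the transition state of the tert-butyl member, C10-C5 is less advanced than N2-O8, and N2-O8 is further along than C10-C5 at the transition state of the fluoro member.

Now we put the members side by side, bond by bond and atom by atom: the two members are about the same in the share of its change in bond order that C10-C5 has made, the share of its change in bond order that N2-O8 has made, the charge on C10, the charge on C5 and the charge on N2, all at the transition state.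

That leaves O8, the atom that stays on C1 when N2-O8 breaks. What charge does it carry? The calculation has O8 with a charge of -0.53 e at the transition state of the tert-butyl member, beside O8 with a charge of -0.51 e at the transition state of the fluoro member.

Where does each step end, with carbon dioxide gone and the anion left behind? Here, the reaction energy in electronic energy between the minima at the two ends of the path at ωB97M-V/def2-TZVP//B3LYP-D3(BJ)/ma-def2-SVP (with p functions on hydrogen) in a conductor-like polarizable continuum model of acetonitrile for the fluoro member, -26.9 kcal/mol, is lower than that for the tert-butyl member, -23.8 kcal/mol.

One further pair of barriers remains for us to look at. The calculation has a barrier for the tert-butyl member of 21.3 kcal/mol in electronic energy above the minimum at the reactant end of the path at B3LYP-D3(BJ)/ma-def2-SVP (with p functions on hydrogen) in a conductor-like polarizable continuum model of acetonitrile. For comparison, there is a barrier for the fluoro member of 19.3 kcal/mol in electronic energy above the minimum at the reactant end of the path at B3LYP-D3(BJ)/ma-def2-SVP (with p functions on hydrogen) in a conductor-like polarizable continuum model of acetonitrile.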